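`CC(C)([N+](=O)[O-])[C:1]#[CH:9].C[S:8][OH:6]>>CC(C)([N+](=O)[O-])/[CH:1]=[CH:9]/[S@@:8](C)=[O:6]`

`CCC(C)(C)[C:1]#[CH:9].C[S:8][OH:6]>>CCC(C)(C)/[CH:1]=[CH:9]/[S@:8](C)=[O:6]`

As drawn, from left to right, either reaction is a syn addition of a sulfenic acid to an alkyne over five centres, giving the vinyl sulfoxide.

The sulfenic acid is the same in both: a methyl group on sulfur S8, and S8 joined to oxygen O6, which carries the hydrogen H6. The alkyne has the same working end in both: a terminal triple bond between C1 and C9, with C9 carrying its own hydrogen and C1 joined to a carbon that bears two methyl groups and one further group.

The bond changes are the same in the nitro member and the ethyl member. H6 moves from O6 to C1: O6-H6 breaks and C1-H6 forms. Sulfur attaches to the terminal carbon: C9-S8 forms. C1-C9, triple in the alkyne, is drawn double in the product, and so is S8-O6, single in the sulfenic acid.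

The one change is that further group on the carbon next to C1. In the nitro member it is a nitro group, joined through its nitrogen; in the ethyl member it is an ethyl group, joined through its methylene carbon. Either group stands next to C1, an atom that gains a bond, and stands on no reacting atom itself.

Each product is a vinyl sulfoxide: sulfur carries its methyl group and O6 and is joined to C9, and C1 carries the former H6 and the carbon with the changed group.

At 1.0 kcal/mol or less a gap counts as too close to call; each structure is the one optimised in the gas phase, and the solvent model is laid on it by a single point; the two barriers have one kind of zero: the separated molecules; the numbers compared are electronic energies at B3LYP-D3(BJ)/def2-SVP.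

In the gas phase, the nitro member has a barrier of 5.4 kcal/mol and the ethyl member one of 9.2 kcal/mol; between the two lies a gap of 3.8 kcal/mol, the nitro member being the lower.

The nitro member comes to a barrier of 7.0 kcal/mol in a conductor-like polarizable continuum model of toluene, the ethyl member to one of 10.9 kcal/mol; between the two lies a gap of 3.9 kcal/mol, the nitro member being the lower.

The change from the gas phase to the conductor-like model of toluene moves the nitro member's barrier by +1.6 kcal/mol and the ethyl member's by +1.7 kcal/mol: the gap (the ethyl member's barrier less the nitro member's) goes from +3.8 kcal/mol to +3.9 kcal/mol and so moves by 0.1 kcal/mol.

Over 212 counted pairs, made of 169 reactions of this class, a single barrier moves by a median of 1.7 kcal/mol, the gap of a pair by a median of 0.2 kcal/mol, signs left aside; eight of ten gaps keep within 0.4 kcal/mol; of the 99 pairs whose gap is called in the gas phase, the order is kept in the conductor-like model of toluene by 94, turned round by none and too close to call for 5; this pair is among those counted.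

For a further pair of this class, take the gap in the gas phase as the estimate of the gap in the conductor-like model of toluene, usually to within 0.4 kcal/mol; a single barrier is another matter: its median move, 1.7 kcal/mol, is at least twice the gap's, 0.2 kcal/mol; none of these numbers says how accurate the continuum model is.

This pair's own move of the gap, 0.1 kcal/mol, lies within the 0.4 kcal/mol of eight in ten; and the order stands: the lower barrier is the nitro member's in the gas phase and in the conductor-like model of toluene.

How often such an estimate holds was counted on some computed cases of the class; for further cases it may hold less often.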